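`CC[C@H:1]([SiH3:9])[C:3](C)=[O:6]>>CC/[CH:1]=[C:3](\C)[O:6][SiH3:9]`

`C[C:3](=[O:6])[C@@H:1](c1ccncc1)[SiH3:9]>>C/[C:3]([O:6][SiH3:9])=[CH:1]\c1ccncc1`

Taken from left to right as drawn, each of the two reactions is a 1,3-shift of a silyl group from carbon to oxygen.

Common to the ethyl member and the 4-pyridyl member is a methyl ketone on the left-hand side: C3 bears a methyl group and is double-bonded to O6, and the neighbouring carbon C1 bears one hydrogen, the silyl group through Si9, and the group that varies. On the right-hand side of each stands a silyl enol ether: C1 and C3 are joined by a double bond, C3 carries the methyl group and O6, and O6 carries the silyl group. The right-hand side has a new bond, Si9-O6, and Si9-C1 is lost. C1-C3, single on the left-hand side, is double on the right-hand side; C3-O6, double on the left-hand side, is single on the right-hand side. One group separates the two members. The ethyl member has a two-carbon chain on C1; the 4-pyridyl member has a six-membered ring with one nitrogen, joined to C1 through the ring carbon opposite that nitrogen. This group stands directly on C1, an atom whose bonds change, on both sides, and next to C3. On the left-hand side it shares C1 with Si9; on the right-hand side it stands two bonds from O6.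

Lower means more negative or less positive, and a lower member is named only where the two differ by more than 1.0 kcal/mol; structures are not part of the comparison: reactants and products are those optimised at B3LYP-D3(BJ)/def2-SVP for both levels; either member's reaction energy is a difference between the reactant and the product, each at its lowest located minimum: right-hand side less left-hand side; what is compared throughout is the electronic reaction energy in the gas phase. For the reaction energy at B3LYP/def2-SVP the calculation returns -7.6 kcal/mol for the ethyl member and -10.6 kcal/mol for the 4-pyridyl member: the 4-pyridyl member is lower in reaction energy by 3.0 kcal/mol. The ethyl member has a reaction energy of -5.8 kcal/mol at B3LYP-D3(BJ)/def2-SVP, the 4-pyridyl member one of -8.5 kcal/mol: the 4-pyridyl member is lower in reaction energy by 2.7 kcal/mol. Run the 4-pyridyl member's reaction forwards and the ethyl member's backwards, on paper: the energy of that exchange is the 4-pyridyl member's reaction energy less the ethyl member's. As the level changes, the ethyl member's reaction energy shifts by +1.8 kcal/mol, the 4-pyridyl member's by +2.1 kcal/mol; that takes the difference from -3.0 kcal/mol to -2.7 kcal/mol: a change of 0.3 kcal/mol. Within the class (196 counted pairs from 185 reactions), signs aside, the median is 1.4 kcal/mol for a reaction energy's shift and 0.6 kcal/mol for a difference's change, and 1.4 kcal/mol bounds the change in eight pairs out of ten; a lower member can be named at B3LYP/def2-SVP in 156 pairs: at B3LYP-D3(BJ)/def2-SVP the same member is lower in 135, the other in none, and the call is too close in 21; this pair is one of the pairs counted for the class. If a further pair from the class is to be judged, estimate the difference at B3LYP-D3(BJ)/def2-SVP by the one at B3LYP/def2-SVP; eight times out of ten the two lie within 1.4 kcal/mol; the lower member stays the lower in 135 of 156 pairs that can be ranked; for a single reaction energy the median shift is 1.4 kcal/mol: at least twice a difference's 0.6 kcal/mol; what is measured is the change of level, not the error of either level. Held against that rule, this pair's difference changes by 0.3 kcal/mol, within the rule's 1.4 kcal/mol; and the 4-pyridyl member keeps the lower reaction energy from B3LYP/def2-SVP to B3LYP-D3(BJ)/def2-SVP.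

How often such an estimate holds was counted on some computed cases of the class; for further cases it may hold less often.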